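I read the drawing. In `COC(=O)C[N+:8](=[CH2:7])[O-:4]`, N8 carries a formal plus and has three neighbours: C7, O4 and a methylene that carries the ester group. C7 is a methylene end, double-bonded to N8. O4 is bonded to N8 and carries a formal minus. In `CC[C:5](C)=[CH2:2]`, C5 bears a methyl group and an ethyl group, and C2 is a methylene end, double-bonded to C5. So both alkyl groups sit on C5, and the ester group stands one carbon away from N8.

The whole step, as drawn, is `COC(=O)C[N+:8](=[CH2:7])[O-:4].CC[C:5](C)=[CH2:2]>>CC[C@:5]1(C)[CH2:7][N:8](CC(=O)OC)[O:4][CH2:2]1`.

As drawn, from left to right, this step is a 1,3-dipolar cycloaddition of a nitrone to an alkene.

I count the changes. C7, N8 and O4 make the three-atom unit that reacts. C5 and C2 make the two-atom unit. Two bonds form: C7-C5 and O4-C2. C7-N8 drops to a single bond. C5-C2 drops to a single bond. O4 stays bonded to N8. C7 keeps its two hydrogens, and C2 keeps its two hydrogens. The product has a five-membered ring, running C5, C7, N8, O4, C2. The ester side chain ends up on the ring nitrogen N8, and C5 ends up as a ring carbon with its methyl and ethyl groups. The ester group and the ethyl group stand outside every bond that changes. The path I follow is endo, with the methyl group on C5 as the reference.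

I fix my terms: here the level is B3LYP-D3(BJ)/def2-SVP in the gas phase, energies are told in electronic energy and a barrier is measured from the complex of the two partners, save where something else is named. Also, bond orders are Wiberg bond orders in the IAO basis and charges are IAO charges. The path runs in one stage.

Where does the transition state lie? 48% of the stretch of the path in which the bonds change lies before the transition state. Judged by how far the bond changes have come, the transition state is early.

There I look at C7 and C5, then at O4 and C2. Once 48% of the stretch of the path in which the bonds change lies behind, the electronic energy at B3LYP-D3(BJ)/def2-SVP in the gas phase has come to 15.8 kcal/mol above the complex of the two partners; C7-C5 measures 2.13 Å (bond order 0.42), O4-C2 measures 2.13 Å (0.37).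

How high is the top? The climb comes out as a barrier of 15.8 kcal/mol in electronic energy above the complex of the two partners at B3LYP-D3(BJ)/def2-SVP in the gas phase. Beside it stands a barrier of 20.3 kcal/mol in electronic energy above the complex of the two partners at ωB97M-V/def2-TZVP//B3LYP-D3(BJ)/def2-SVP in the gas phase.

I turn to C7-C5 and O4-C2 once more. Once 96% of the stretch of the path in which the bonds change lies behind, the electronic energy at B3LYP-D3(BJ)/def2-SVP in the gas phase has come to 13.7 kcal/mol below the complex of the two partners; C7-C5 measures 1.61 Å (bond order 0.93), O4-C2 measures 1.58 Å (0.88).

From the point at 96% of that stretch the energy has 12.6 kcal/mol yet to fall to the minimum at the product end of the path. For the step I have a reaction energy that comes to -26.3 kcal/mol in electronic energy between the minima at the two ends of the path at B3LYP-D3(BJ)/def2-SVP in the gas phase.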